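The reactant end of the path holds two separate molecules, and the step as drawn is `O=S(=O)(c1ccccc1)[CH:6]=[N+:1]=[N-:3].FC(F)(F)[C:2]#[CH:7]>>O=S(=O)(c1ccccc1)[C@H:6]1[N:1]=[N:3][CH:7]=[C:2]1C(F)(F)F`. As drawn, from left to right, this step is a 1,3-dipolar cycloaddition of a diazo compound to an alkyne.

In the diazo compound, C6 carries one hydrogen and a phenylsulfonyl group, whose sulfur bears two oxygens and the phenyl ring. C6 is also double-bonded to N1, the positively charged central nitrogen, and N1 is double-bonded to N3, the terminal nitrogen with the negative formal charge. In the alkyne, C2 carries the trifluoromethyl group and C7 carries one hydrogen, and the two are joined by a triple bond. The phenylsulfonyl group and the trifluoromethyl group are drawn alike on the two sides of the arrow.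

The drawing joins C6 to C2, the alkyne carbon with the trifluoromethyl group, and N3 to C7, the alkyne carbon with the hydrogen. Two bonds form, C6-C2 and N3-C7, and the product has a five-membered ring made of C6, N1, N3, C7 and C2. In that ring C6-N1 drops to a single bond. C2-C7 is drawn triple in the alkyne and double in the ring. The formal charges on N1 and N3 are absent from the product as drawn. No bond is drawn as breaking outright. What the drawing leaves open lies between its two ends: the height of the path and the place of its transition state.

Throughout, energies are given in electronic energy at B3LYP-D3(BJ)/def2-SVP in the gas phase, unless something else is named, and a barrier is counted from the complex of the two partners. Here the bond orders are of Wiberg's kind, in the IAO basis and the charges are IAO charges.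

Two atom pairs carry the account, C6 with C2 and N3 with C7, and in the calculation at 26% of the stretch of the path in which the bonds change the electronic energy at B3LYP-D3(BJ)/def2-SVP in the gas phase is 15.9 kcal/mol above the complex of the two partners, with C6-C2 at 2.33 Å (bond order 0.21), N3-C7 at 2.39 Å (0.18).

Where does the transition state lie? The transition state comes at 35% of the stretch of the path in which the bonds change. The climb comes out as a barrier in electronic energy above the complex of the two partners at B3LYP-D3(BJ)/def2-SVP in the gas phase that comes to 16.9 kcal/mol. Beside that value stands a barrier in electronic energy above the complex of the two partners at ωB97M-V/def2-TZVP//B3LYP-D3(BJ)/def2-SVP in the gas phase that comes to 20.6 kcal/mol.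

How far have the bond changes come at the transition state? Judged by how far the bond changes have come at the transition state, 27% on average (under 40% early, over 60% late), the transition state is early; the per cent of the stretch says where it lies on the way, which is another measure. The path has a single stage.

Back at the same two atom pairs, at 77% of the stretch of the path in which the bonds change the electronic energy at B3LYP-D3(BJ)/def2-SVP in the gas phase is 12.9 kcal/mol below the complex of the two partners, with C6-C2 at 1.68 Å (bond order 0.90), N3-C7 at 1.85 Å (0.79).

At 77% of that stretch the path is not yet at its end: the energy there lies 36.0 kcal/mol above the minimum at the product end of the path. The calculation gives a reaction energy of -48.9 kcal/mol in electronic energy between the minima at the two ends of the path at B3LYP-D3(BJ)/def2-SVP in the gas phase.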